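The question: which bonds change between the two sides of `O=[C:6]([CH:7]=[N+:8]=[N-:9])[CH2:3]c1ccoc1>>[N:9]#[N:8].O=[C:6]=[CH:7][CH2:3]c1ccoc1`, and what does the calculation give for this step and for a further step of its class? In the reactant `[N-:9]=[N+:8]=[CH:7][C:6](=O)[CH2:3]c1ccoc1`, C6 is a carbonyl carbon: it carries the carbonyl oxygen and has C3 and C7 as its two carbon neighbours. C7 bears one hydrogen and the diazo group, with a formal positive charge on N8 and a formal negative charge on N9. C3 is a methylene carbon, and its remaining carbon neighbour belongs to a furan ring. That ring has five atoms, four carbons and one oxygen, and its point of attachment is a carbon not bonded to the oxygen. The step drawn here, read from left to right, is a Wolff rearrangement. Two molecules stand on the product side: dinitrogen `[N:9]#[N:8]`, made up of N8 and N9, and the ketene `O=[C:6]=[CH:7][CH2:3]c1ccoc1`. The new bond is C3-C7, while C3-C6 and C7-N8 are gone. C3 passes from C6 to C7, and N8 leaves C7 with N9 still bonded to it. C6-C7 rises to a double bond, and N8-N9 rises to a triple bond. In the ketene, C6 has the oxygen and C7 as its two neighbours. Neither product carries a formal charge. One set of geometries, optimised at B3LYP-D3(BJ)/def2-SVP, serves both levels; a reaction energy is the difference between the separate, relaxed molecules of the two sides; the comparison is of electronic energies in the gas phase. From B3LYP-D3(BJ)/def2-SVP to ωB97M-V/def2-TZVP this step's reaction energy goes from -20.9 kcal/mol to -32.1 kcal/mol: the reaction energy shifts by -11.2 kcal/mol. Over 110 counted steps of this class, shifts run from -12.1 kcal/mol to -10.9 kcal/mol in eight cases of ten, with a median of -11.2 kcal/mol; this step, one of those counted, lies inside that span. As to a further step of the class, the estimate of the reaction energy at ωB97M-V/def2-TZVP is the value at B3LYP-D3(BJ)/def2-SVP less 11.2 kcal/mol, give or take 0.9 kcal/mol, that span's farthest reach from its median; it is the shift's spread that the margin measures: how near either level comes to the true value is another matter. On this step -20.9 kcal/mol less 11.2 kcal/mol gives -32.1 kcal/mol, which is the value computed at ωB97M-V/def2-TZVP to the tenth.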